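`C1OCC1[CH2:6][OH:5]`

The bonds to be made and broken, among H5, H6, O5 and C6, are read from the labelled reaction `C1OCC1[CH2:6][OH:5]>>[H][H].C1OCC1[CH:6]=[O:5]`. This step is classed by the bonds that change in it: a hydrogen-hydrogen bond forms, a carbon-hydrogen bond breaks, a hydrogen-oxygen bond breaks and a carbon-oxygen single bond becomes a double bond; the other members are steps that start from one molecule, taken from two public data sets and computed anew, that share this pattern. Membership goes by the changing bonds and by which of them share an atom, not by what else the molecule bears; the largest member has 9 non-hydrogen atoms. The reactant `[OH:5][CH2:6]C1COC1` is a neutral primary alcohol built on an oxetane, a saturated ring of four atoms: three carbons and one oxygen. The ring carbon that has no bond to the ring oxygen carries the side chain and is the neighbour of C6. The other two ring carbons are methylene groups, each bonded to the ring oxygen. C6 is a methylene carbon as well, and its four bonds go to that ring carbon, to O5, to H6 and to a second hydrogen that bears no label. O5 is the hydroxyl oxygen, bonded to C6 and H5. H5 and H6 stand on neighbouring atoms, joined through the O5-C6 bond. In the same step C6-H6 breaks, O5-H5 breaks and H5-H6 forms, which makes dihydrogen, `[H][H]`. At the saddle point H5, H6, C6 and O5 form a ring of four atoms. The second product, `[O:5]=[CH:6]C1COC1`, is an aldehyde: O5-C6 rises to a double bond, C6 now bears O5, the ring carbon and one hydrogen, and O5 bears C6 alone. The two barriers are taken from the minimum at the reactant end of the path; one level serves throughout, B3LYP-D3(BJ)/def2-SVP, for geometries and harmonic frequencies too; free energies are for an ideal gas at 1 atm, 298.15 K; in this class one molecule passes through the saddle point. Zero-point energy, thermal enthalpy and entropy all change on the way up; the first two changes, and minus the temperature times the third, make the electronic barrier a free energy of activation. In electronic energy the barrier is 88.8 kcal/mol, in free energy 83.1 kcal/mol: this step's correction comes to -5.7 kcal/mol. Four in five of 102 counted steps of the class show a correction from -6.9 kcal/mol to -5.4 kcal/mol, median -5.9 kcal/mol; this step's correction lies inside that range. An estimate for a further step of the class: its electronic barrier with 5.9 kcal/mol taken off, give or take 1.0 kcal/mol; at least four counted steps in five bear that out. For this step the median correction gives 82.9 kcal/mol, the computed barrier 83.1 kcal/mol: a gap of 0.2 kcal/mol, inside the margin.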